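The first partner is a three-atom chain, a terminal carbon with one hydrogen triply bonded to a nitrogen that carries a methylene end. The second is an alkene with a methoxy group on one carbon and a nitro group on the other, trans to each other. The whole step is `[CH:6]#[N+:2][CH2-:9].CO/[CH:7]=[CH:8]/[N+](=O)[O-]>>CO[C@@H:7]1[CH:6]=[N:2][CH2:9][C@H:8]1[N+](=O)[O-]`. Two bonds form, C6-C7 and C9-C8, and a five-membered ring closes.

In the calculation, at the reactant end of the path the two partners lie side by side in one complex.

In the order reactant end of the path, transition state, product end, the bonds that change have these Wiberg orders (IAO basis, at B3LYP-D3(BJ)/def2-SVP): C6-C7 0.02, 0.36, 0.97; C9-C8 0.00, 0.16, 0.97; C7-C8 1.65, 1.41, 0.95; N2-C9 1.64, 1.53, 1.02.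

C6-C7 joins the triply bonded end carbon of the chain to the alkene carbon that bears the methoxy group, while C9-C8 joins the methylene end to the alkene carbon that bears the nitro group; of the bonds that form or break, C6-C7, which forms, has come furthest at the transition state, 36% of its change in bond order, and C9-C8, which forms, least, 16%.

A synchronicity of 1 would mean that the bonds that form or break (C6-C7 and C9-C8) have all gone through the same share of their change in bond order at the transition state; it is 0.62, and the bonds that only change their order are not counted in it.

Atom by atom, the IAO charge, at B3LYP-D3(BJ)/def2-SVP, in e at the reactant end of the path, the transition state, the product end: C6 -0.22, -0.07, 0.00; N2 0.03, -0.02, -0.24; C9 -0.27, -0.20, -0.15; C7 0.14, 0.10, 0.06; C8 -0.22, -0.24, -0.09.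

C6 is the end carbon of the chain, drawn with one hydrogen and a triple bond to the nitrogen N2, and in the ring it is the carbon of the carbon-nitrogen double bond next to the methoxy-bearing carbon; among the labelled atoms C6 has become more positive by 0.15 e on the way to the transition state, more than any other.

The larger part of the shift in charge on the labelled atoms takes place after the transition state.

For the ring closure of the three-atom chain onto the nitro alkene, the computed climb is a barrier of 3.9 kcal/mol in electronic energy above the separated molecules at ωB97M-V/def2-TZVP//B3LYP-D3(BJ)/def2-SVP in the gas phase.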